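The bonds to be made and broken in this step are read off the reaction as drawn: `O=[C:4]=[CH:9]/[CH:1]=[CH:2]\[CH:5]=[CH:3]/Oc1ccccc1>>O=[C:4]1[CH:9]=[CH:1][CH:2]=[CH:5][C@@H:3]1Oc1ccccc1`. As drawn, from left to right, this step is a six-electron ring closure of a dienylketene to a cyclohexa-2,4-dienone. On the left stands an open chain of six carbons. C4 is its ketene carbon, double-bonded to the oxygen and to C9; C1-C2 and C5-C3 are its other two double bonds, with C9 and C5 drawn cis across C1-C2. C3, at the other end of the chain, bears one hydrogen and a phenoxy group. On the right stands a six-membered ring ketone with a phenoxy substituent. One bond is new on the product side: C4-C3 forms and closes the ring. No pair of atoms loses its bond outright. C4-C9, C1-C2 and C5-C3 each drop to a single bond, and C9-C1 and C2-C5 each rise to a double bond. C4 ends as the ketone carbon, bonded to the oxygen, C9 and C3. C3 ends as a saturated ring carbon bearing hydrogen, the phenoxy group, C4 and C5, and the product is drawn with this centre in one configuration. Each reaction energy is taken between the reactant and the product, each at its lowest located minimum; electronic energies in the gas phase are used throughout; one set of geometries, optimised at B3LYP-D3(BJ)/def2-SVP, serves both levels. This step's reaction energy is -15.5 kcal/mol at M06-2X/def2-TZVP and -18.5 kcal/mol at ωB97M-V/def2-TZVP; that is a shift of -3.0 kcal/mol. Among the 127 steps counted for this class, shifts run from -3.1 kcal/mol to -1.8 kcal/mol in eight cases of ten, with a median of -2.3 kcal/mol; among those counted, this step lies inside that span. With a further step of this class in hand, the estimate of the reaction energy at ωB97M-V/def2-TZVP is the value at M06-2X/def2-TZVP less 2.3 kcal/mol, give or take 0.8 kcal/mol (how far that span reaches from its median); it is the shift's spread that the margin measures: how near either level comes to the true value is another matter. For this step the rule yields -15.5 kcal/mol less 2.3 kcal/mol, that is -17.8 kcal/mol; the calculation at ωB97M-V/def2-TZVP has -18.5 kcal/mol, 0.7 kcal/mol away, inside the margin.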